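Which bonds change when this diene and this thiocarbonyl compound combine, and how should I treat the energy of the step?

Let's read the drawing, `CC(=O)O/[CH:7]=[CH:6]/[CH:3]=[CH2:2].C[C:8](c1ccccc1)=[S:1]>>CC(=O)O[C@@H:7]1[CH:6]=[CH:3][CH2:2][S:1][C@:8]1(C)c1ccccc1`, starting at the reacting atoms: C7 carries an acetoxy group through its oxygen, C8 carries a methyl group and a phenyl ring, C2 is a bare methylene end, and S1 carries nothing beyond its double bond to C8.

As drawn, from left to right, this step is a hetero-Diels-Alder reaction of a diene with a thiocarbonyl compound.

On the left stand two molecules. The diene, `[CH2:2]=[CH:3]/[CH:6]=[CH:7]/OC(C)=O`, is a chain of four carbons, C7, C6, C3 and C2, with its double bonds at C7-C6 and C3-C2. Its C7-C6 double bond is drawn trans, with the acetoxy oxygen opposite C3. The thiocarbonyl compound, `C[C:8](=[S:1])c1ccccc1`, brings the double bond C8-S1.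

On the right stands one molecule, `CC(=O)O[C@@H:7]1[CH:6]=[CH:3][CH2:2][S:1][C@:8]1(C)c1ccccc1`, with a ring of six atoms: S1, C2, C3, C6, C7 and C8. Every atom of the left side stands in it. Two bonds form: C7-C8 is a new bond between the acetoxy-bearing carbon and the carbon with the methyl group and phenyl ring, and C2-S1 is a new bond between the methylene end and sulfur. C7-C6 drops to a single bond, C3-C2 drops to a single bond, and C8-S1 drops to a single bond, while C6-C3 rises to a double bond. C7 and C8 are stereocentres in the product, each drawn with one definite configuration.

For both reaction energies the reactant side's energy is taken off the product side's: a difference between the separate, relaxed molecules of the two sides; a single level serves throughout, B3LYP-D3(BJ)/def2-SVP in the gas phase, for geometries and harmonic frequencies too; the class is one in which two molecules become one.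

This step's reaction energy is -32.8 kcal/mol in electronic energy and -29.0 kcal/mol with zero-point energy: a correction of +3.8 kcal/mol.

The correction is a change in zero-point energy, the energy that every vibration keeps even at absolute zero: one molecule made from two has more vibrations than the two had together.

Whatever the class, over 30,156 computed steps in which two molecules become one, the largest with 28 non-hydrogen atoms, the corrections have +4.5 kcal/mol as their median, and four in five of them lie from +3.4 kcal/mol to +5.6 kcal/mol; so the rule by the count of molecules reads, for a step of no known class: its electronic reaction energy plus 4.5 kcal/mol, with 1.1 kcal/mol as the margin. That count is mostly of cycloadditions, though, and a whole class of any kind can lie outside its margin.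

In this one class 160 steps are counted: median correction +3.9 kcal/mol, four fifths of them between +3.1 kcal/mol and +4.7 kcal/mol; this step's own correction lies inside that range.

Knowing the class sharpens the estimate: add 3.9 kcal/mol to the electronic reaction energy of a further step to reach the one with zero-point energy, margin 0.8 kcal/mol, that range's farthest reach from its median, which covers at least four in five of the counted steps; it is the correction's spread that the margin measures: how accurate the reaction energy is at this level is another matter.

Here the rule by the count of molecules yields -28.3 kcal/mol and the calculation -29.0 kcal/mol: a gap of 0.7 kcal/mol, inside that rule's margin of 1.1 kcal/mol.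

The class's rule, worked likewise: -32.8 kcal/mol plus 3.9 kcal/mol gives -28.9 kcal/mol, and that lies 0.1 kcal/mol from the computed -29.0 kcal/mol, inside the class's margin of 0.8 kcal/mol; on this step the class's rule is the closer of the two.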